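Which atoms of this ring and this alkyne join up, and what does each side look like?

Look at the groups at the reacting atoms in the reaction as drawn, `C[c:8]1[n:11][n:3][cH:5][n:6][n:4]1.C[C:10]#[CH:1]>>C[C@@:8]12[N:11]=[N:3][C@@H:5]([N:6]=[N:4]1)[CH:1]=[C:10]2C`.

As drawn, from left to right, this step is a Diels-Alder reaction of an azine with an alkyne.

The azine is a six-membered ring of two carbons and four nitrogens. Around that ring run C8, N11, N3, C5, N6 and N4. C8 carries a methyl group and C5 carries a hydrogen. Each of these two carbons has two ring nitrogens as neighbours: N11 and N4 at C8, N3 and N6 at C5. The alkyne is propyne, with a methyl group on C10 and a hydrogen on C1.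

The product is one bicyclic molecule with C8 and C5 as its bridgeheads, joined by three bridges of two atoms each: N11 and N3, N4 and N6, C10 and C1. Two bonds form, C8-C10 and C5-C1, and no bond breaks. C8-N4, C8-N11, N3-C5 and N6-C5 each drop to a single bond. N4-N6 and N11-N3 each rise to a double bond. C10-C1, a triple bond in propyne, is a double bond in the product.

One set of geometries, optimised at B3LYP-D3(BJ)/def2-SVP, serves both levels; electronic energies in the gas phase are used throughout; by reaction energy is meant the difference between the separate, relaxed molecules of the two sides. From B3LYP/def2-SVP to B3LYP-D3(BJ)/def2-SVP this step's reaction energy goes from -31.1 kcal/mol to -39.1 kcal/mol, a shift of -8.0 kcal/mol. Over 182 counted steps of this class, the median shift is -8.8 kcal/mol and eight of ten fall between -11.0 kcal/mol and -6.9 kcal/mol; among those counted, this step lies inside that span. Given a further step of the class, take 8.8 kcal/mol off its reaction energy at B3LYP/def2-SVP to estimate the one at B3LYP-D3(BJ)/def2-SVP; 2.2 kcal/mol is the margin, that span's farthest reach from its median; it is the shift's spread that the margin measures: how near either level comes to the true value is another matter. Worked on this step, -31.1 kcal/mol less 8.8 kcal/mol makes -39.9 kcal/mol, where B3LYP-D3(BJ)/def2-SVP gives -39.1 kcal/mol, a gap of 0.8 kcal/mol, inside the margin; taken over unchanged, the value at B3LYP/def2-SVP would lie 8.0 kcal/mol from the one at B3LYP-D3(BJ)/def2-SVP.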